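Will you walk me along this reaction from one end of its path to the other: `Fc1c[c:2]([N:8]=[N+:6]=[N-:7])[n:3]cn1>>Fc1c[c:2]2[n:8][n:6][n:7][n:3]2cn1`?

Gladly, and we start with the bonds. One bond has to be made, N3-N7, and none has to be broken in the drawing. Now take the atoms one by one. N3 is a ring nitrogen, and it is bonded to C2. C2 carries a chain of three nitrogens: N8 stands on C2, N6 lies in the middle with a positive formal charge, and N7 stands at the free end with a negative formal charge. In the reactant, N3 and N7 have no bond to each other, and the chain and the ring are joined through C2 alone.

The drawn reactant has one ring, of six atoms, with two nitrogens in it. The drawn product has two rings, a six-membered one and a five-membered one fused to it. The five-membered ring holds four nitrogens and one carbon. Going round it from C2, the atoms are N8, N6, N7 and N3, and N3 is bonded back to C2. Nothing leaves and nothing is added: both sides of the arrow hold the same atoms, and the fluorine stays on its carbon.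

As drawn, from left to right, this step is an azide-tetrazole ring closure.

Let us go along the path one question at a time. A word on the numbers: what follows is electronic energy at B3LYP-D3(BJ)/def2-SVP in the gas phase wherever nothing else is named, with each barrier counted from the minimum at the reactant end of the path. Also, by bond order is meant the Wiberg bond order in the IAO basis, by charge the IAO charge.

Keep your eye on N3 and N7. 2% into the stretch of the path in which the bonds change, the electronic energy at B3LYP-D3(BJ)/def2-SVP in the gas phase stands at 15.0 kcal/mol above the minimum at the reactant end of the path; N3-N7 is 2.43 Å long (bond order 0.09).

Next take the saddle point between the two ends of the path. Where does the transition state lie? The transition state comes at 52% of the stretch of the path in which the bonds change.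

How high is it? The climb comes to a barrier of 22.6 kcal/mol in electronic energy above the minimum at the reactant end of the path at B3LYP-D3(BJ)/def2-SVP in the gas phase. Beside it stands a barrier of 21.9 kcal/mol in electronic energy above the minimum at the reactant end of the path at ωB97M-V/def2-TZVP//B3LYP-D3(BJ)/def2-SVP in the gas phase.

How far has the bond change come at that transition state? Judged by how far the bond change has come at the transition state, 41% (under 40% early, over 60% late), the transition state is central; the per cent of the stretch says where it lies on the way, which is another measure.

Where does N3-N7 reach the middle of its change? N3-N7 reaches half of its change at 60% of the stretch of the path in which the bonds change. Along the path the bonds change in one stage.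

Return now to N3-N7, the bond that closes the new ring. 98% into the stretch of the path in which the bonds change, the electronic energy at B3LYP-D3(BJ)/def2-SVP in the gas phase stands at 10.6 kcal/mol above the minimum at the reactant end of the path; N3-N7 is 1.44 Å long (bond order 1.07).

At 98% of that stretch the path is not yet at its end: the energy there lies 3.3 kcal/mol above the minimum at the product end of the path. The whole step comes out with a 7.3 kcal/mol reaction energy in electronic energy between the minima at the two ends of the path at B3LYP-D3(BJ)/def2-SVP in the gas phase.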